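`C[C:2]#[CH:5].COc1ccc([S:7][OH:1])cc1`

Start with what the two reactions share. Both take the same alkyne, `C[C:2]#[CH:5]`, and both bring to it a sulfur atom, S7, that carries a hydroxyl group made of O1 and H1. Here is one of the two reactions as drawn: `C[C:2]#[CH:5].COc1ccc([S:7][OH:1])cc1>>COc1ccc([S@@:7]([C:2](C)=[CH2:5])=[O:1])cc1`. Can you see what has to happen? Two bonds form, C5-H1 and C2-S7, and one breaks, O1-H1. The hydrogen H1 passes from O1 to the terminal carbon C5, while S7 ends up on C2, the alkyne carbon that bears the methyl group. O1 stays on S7 throughout.

So what is different? Only the group on S7. In one reaction it is 4-methoxyphenyl, with the partner `COc1ccc([S:7][OH:1])cc1`; in the other it is 4-pyridyl, with the partner `c1cc([S:7][OH:1])ccn1`. Where does that group sit relative to the reacting atoms? Directly on S7, an atom that gains a bond in this step, and O1 hangs on that same sulfur.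

Two questions are open. Does the barrier change when you swap the group, and by how much? And what does each transition state look like?

Unless something else is named, an energy here is an electronic energy at ωB97M-V/def2-TZVP on geometries from B3LYP-D3(BJ)/def2-SVP in the gas phase, and a barrier is counted from the separated molecules. Now the barrier: in the calculation, going from the 4-methoxyphenyl member to the 4-pyridyl member raises the barrier in electronic energy above the separated molecules at ωB97M-V/def2-TZVP//B3LYP-D3(BJ)/def2-SVP in the gas phase by 1.3 kcal/mol, from 12.7 kcal/mol to 14.0 kcal/mol.

Next, open up each transition state. By bond order is meant the Wiberg bond order in the IAO basis, at B3LYP-D3(BJ)/def2-SVP. Begin at S7, where the group sits: how far has C2-S7 come? Then go to the travelling hydrogen: how far have C5-H1 and O1-H1 come? Set side by side, the two members are about the same in the mean share of their change in bond order that the three forming and breaking bonds have made, the share of its change in bond order that C5-H1 has made, the share of its change in bond order that C2-S7 has made, the share of its change in bond order that O1-H1 has made and the synchronicity, all at the transition state.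

Now take each member alone and follow H1 between O1 and C5. At the transition state of the 4-methoxyphenyl member, O1-H1 and C5-H1 are about equally far along. What about the other member? At the transition state of the 4-pyridyl member, O1-H1 and C5-H1 are about equally far along. And where on the path does the saddle point lie? The transition state is central in both members.

Where does each step end? The products are `[CH2:5]=[C:2](C)[S@@:7](=[O:1])c1ccc(OC)cc1` and `[CH2:5]=[C:2](C)[S@@:7](=[O:1])c1ccncc1`, each with S7 bound to C2 and to O1, and with a methylene end at C5. Computed for these two, the reaction energy in electronic energy between the separate, relaxed molecules of the two sides at ωB97M-V/def2-TZVP//B3LYP-D3(BJ)/def2-SVP in the gas phase for the 4-methoxyphenyl member, -30.5 kcal/mol, is lower than that for the 4-pyridyl member, -27.6 kcal/mol.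

Take one last look at the two barriers, and judge for yourself how much hangs on the method. The calculation also has it that the barrier in electronic energy above the separated molecules at B3LYP-D3(BJ)/def2-SVP in the gas phase for the 4-methoxyphenyl member, 6.6 kcal/mol, is lower than that for the 4-pyridyl member, 7.8 kcal/mol.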